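`Br[C:5]([CH:7]=[CH2:6])=[CH2:2].O=C1C[C:8](=[CH2:1])C(=O)O1`

The ring of six reacting atoms, C1, C2, C5, C7, C6 and C8, runs through both molecules of this reaction: `Br[C:5]([CH:7]=[CH2:6])=[CH2:2].O=C1C[C:8](=[CH2:1])C(=O)O1>>O=C1C[C@:8]2(C(=O)O1)[CH2:6][CH:7]=[C:5](Br)[CH2:2][CH2:1]2`. As drawn, from left to right, this step is a Diels-Alder reaction. One reactant, `[CH2:6]=[CH:7][C:5](=[CH2:2])Br`, is an open chain of four carbons, with the double bonds C5-C2 and C6-C7 joined through the single bond C7-C5. C7 and C5 are its two inner carbons, and C5 carries a bromine atom; C2 and C6 are its methylene ends. The other reactant, `[CH2:1]=[C:8]1CC(=O)OC1=O`, is a five-membered cyclic anhydride with the double bond C8-C1 outside the ring. C1 is a methylene end, and C8 is a ring carbon next to one of the two carbonyl groups. The single product, `O=C1C[C@@:8]2([CH2:6][CH:7]=[C:5](Br)[CH2:2][CH2:1]2)C(=O)O1`, holds the atoms of both reactants. Two bonds form, C6-C8 and C2-C1, and they close a new six-membered ring of carbon atoms. C7-C5 rises to a double bond, while C6-C7, C5-C2 and C8-C1 each drop to a single bond. C8 becomes a spiro centre, the one atom shared by the new ring and the anhydride ring, and it is drawn with one defined configuration. A reaction energy here is the product side's energy less the reactant side's, taken between the separate, relaxed molecules of the two sides; the class is one in which two molecules become one; the level is B3LYP-D3(BJ)/def2-SVP in the gas phase, for geometries and harmonic frequencies too; free energies are for ideal gases at 298.15 K, each species at 1 atm. The electronic reaction energy of this step, -47.5 kcal/mol, becomes -28.3 kcal/mol in free energy: the correction amounts to +19.2 kcal/mol. By itself the entropy term is +14.9 kcal/mol: of two molecules' translation and rotation only one molecule's is left in the product; zero-point energy and thermal enthalpy make up the other +4.3 kcal/mol of the correction. For the 22,021 computed steps of whatever class in which two molecules become one, the largest with 28 non-hydrogen atoms, +18.1 kcal/mol is the median correction, and from +16.1 kcal/mol to +19.7 kcal/mol lie four in five; a step of an unknown class can go by this: add 18.1 kcal/mol to its electronic reaction energy, give or take 2.0 kcal/mol. The margin is too narrow for some kinds of joining, though, whose correction is only about 15 kcal/mol. For the 4,078 steps counted in this class alone the correction has a median of +18.9 kcal/mol and spans +17.3 kcal/mol to +19.7 kcal/mol in four cases of five; this step's own correction lies inside that range. Knowing the class sharpens the estimate: add 18.9 kcal/mol to the electronic reaction energy of a further step to reach the one in free energy, margin 1.6 kcal/mol, as far as that range reaches from the median; the two margins come from how far the corrections scatter; the error of the level itself is in neither. On this step the coarser rule gives -29.4 kcal/mol against -28.3 kcal/mol computed: 1.1 kcal/mol apart, inside the coarser rule's margin of 2.0 kcal/mol. By the class's median, -47.5 kcal/mol plus 18.9 kcal/mol, the estimate for this step is -28.6 kcal/mol: a gap of 0.3 kcal/mol to the computed -28.3 kcal/mol, inside the class's margin of 1.6 kcal/mol; of the two the class's rule lands nearer.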